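Start with the selenium in the drawing: `C[Se@@:7]([CH2:4][C:9](c1ccccc1F)=[CH2:6])=[O:3]>>C[Se:7][O:3][CH2:6][C:9](c1ccccc1F)=[CH2:4]`. On the left, Se7 carries a methyl group, the oxygen O3 and the methylene carbon C4. Next to C4 stands C9, which bears the ortho-fluorophenyl ring and is double-bonded to the methylene end C6. On the right, O3 sits between Se7 and C6, and the methyl group is still on Se7. The ring and C9 keep their places in the middle of the chain.

As drawn, from left to right, this step is a [2,3]-sigmatropic rearrangement of an allylic sulfoxide or selenoxide (the Mislow-Evans type).

Reading the change off the two sides, the new bond C6-O3 forms and C4-Se7 breaks. C9-C4 rises to a double bond, C6-C9 drops to a single bond, and Se7-O3 drops to a single bond. At the transition state the reacting atoms form a ring of five atoms.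

How hard should that be? From the structures one would expect an easy shift. The forecaster reasoned that the selenium-oxygen bond would be long and strongly polarized. It reasoned that the carbon-selenium bond would be weak and easily stretched. It argued that little bond breaking should be needed until bond making paid for it. The forecaster also reasoned that the selenium-oxygen double bond would be weak and the new carbon-oxygen bond strong. The right-hand isomer should be the more stable one, and its formation should release energy.

Now for the climb itself. Unless something else is named, an energy here is an electronic energy at ωB97M-V/def2-TZVP on geometries from B3LYP-D3(BJ)/def2-SVP in the gas phase, and a barrier is counted from the reactant at its lowest located minimum. For this saddle point the calculation has a barrier of 18.3 kcal/mol in electronic energy above the reactant at its lowest located minimum at ωB97M-V/def2-TZVP//B3LYP-D3(BJ)/def2-SVP in the gas phase. The blind forecast of 13.0 kcal/mol for the barrier in electronic energy above the reactant at its lowest located minimum at ωB97M-V/def2-TZVP//B3LYP-D3(BJ)/def2-SVP in the gas phase was 5.3 kcal/mol too low.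

Where does the count begin? The path has its own starting point, and from there the calculation has a barrier of 17.6 kcal/mol in electronic energy above the minimum at the reactant end of the path at ωB97M-V/def2-TZVP//B3LYP-D3(BJ)/def2-SVP in the gas phase.

Next, keep the structures and change the method. On the geometries optimised at B3LYP-D3(BJ)/def2-SVP, the saddle point's and those of the minima on both sides, the barrier in electronic energy above the reactant at its lowest located minimum in the gas phase comes to 11.2 kcal/mol at B3LYP-D3(BJ)/def2-SVP, 10.8 kcal/mol at B3LYP-D3(BJ)/6-31G(d), 13.6 kcal/mol at B3LYP-D3(BJ)/def2-TZVP, 20.1 kcal/mol at ωB97X-D/def2-TZVP and 18.3 kcal/mol at ωB97M-V/def2-TZVP. Each of the other levels can also be set against the level of the geometry itself. Set against B3LYP-D3(BJ)/def2-SVP, B3LYP-D3(BJ)/6-31G(d)//B3LYP-D3(BJ)/def2-SVP moves the barrier, counted from the reactant at its lowest located minimum, by 0.4 kcal/mol, which counts as about the same, both in electronic energy in the gas phase. Likewise, set against B3LYP-D3(BJ)/def2-SVP, B3LYP-D3(BJ)/def2-TZVP//B3LYP-D3(BJ)/def2-SVP raises the barrier, counted from the reactant at its lowest located minimum, by 2.4 kcal/mol, both in electronic energy in the gas phase. In the same comparison, set against B3LYP-D3(BJ)/def2-SVP, ωB97X-D/def2-TZVP//B3LYP-D3(BJ)/def2-SVP raises the barrier, counted from the reactant at its lowest located minimum, by 8.9 kcal/mol, both in electronic energy in the gas phase.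

That leaves where the step leads. The path closes with a reaction energy in electronic energy between the minima at the two ends of the path at ωB97M-V/def2-TZVP//B3LYP-D3(BJ)/def2-SVP in the gas phase that comes to -12.9 kcal/mol. The geometry's own method shows a reaction energy in electronic energy between the minima at the two ends of the path at B3LYP-D3(BJ)/def2-SVP in the gas phase that comes to -17.9 kcal/mol. The two molecules give a reaction energy in electronic energy between the separate, relaxed molecules of the two sides at ωB97M-V/def2-TZVP//B3LYP-D3(BJ)/def2-SVP in the gas phase that comes to -12.2 kcal/mol. The blind forecast of -7.0 kcal/mol for the reaction energy in electronic energy between the separate, relaxed molecules of the two sides at ωB97M-V/def2-TZVP//B3LYP-D3(BJ)/def2-SVP in the gas phase was 5.2 kcal/mol too high.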